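Two bonds have to break in `CCC[C:2]1=[CH:3][C@H:9]2CC[C@@H:6]1[C:4]2=[O:8]>>CCC[C:2]1=[CH:6]CC[CH:9]=[CH:3]1.[C-:4]#[O+:8]`: C9-C4 and C6-C4. As drawn, from left to right, this step is a cheletropic loss of carbon monoxide from a cyclic ketone to a diene. The ketone on the left is bicyclic: a six-membered carbon ring carries C4 as a one-atom bridge between C9 and C6, and O8 is double-bonded to C4. C9 and C6 each bear one hydrogen and are drawn as stereocentres, and a propyl group stands on C2. On the right stand two molecules. One is C4 with O8, drawn with a triple bond, a negative formal charge on C4 and a positive one on O8. The other is the six-membered ring, stripped of its bridge and drawn with two double bonds. Nothing new joins atoms that were apart in the ketone: the bonds new on the product side are extra bonds between neighbours. C2-C6 rises to a double bond, and C9-C3 rises to a double bond. C4-O8 goes from double to triple as drawn. C9 and C6 are stereocentres no longer: each is now a doubly bonded ring carbon holding one hydrogen. C3-C2 drops to a single bond and links the two new double bonds. Geometries, harmonic frequencies and energies are all computed at B3LYP-D3(BJ)/def2-SVP in the gas phase; in this class one molecule becomes two; both reaction energies are differences between the separate, relaxed molecules of the two sides, product side less reactant side. The electronic reaction energy of this step, 11.2 kcal/mol, becomes 7.1 kcal/mol with zero-point energy: the correction amounts to -4.1 kcal/mol. The correction is a change in zero-point energy, the energy that every vibration keeps even at absolute zero: two molecules made from one have fewer vibrations together than the one had. Over 8,144 computed steps of every class in which one molecule becomes two (up to 24 non-hydrogen atoms), the median of the corrections is -3.8 kcal/mol and four in five fall between -5.0 kcal/mol and -2.4 kcal/mol; without a class to go by, the estimate is the electronic reaction energy less 3.8 kcal/mol, give or take 1.4 kcal/mol. In this class by itself 454 steps are counted: a median correction of -4.1 kcal/mol, with four in five from -4.3 kcal/mol to -3.8 kcal/mol; this step's own correction lies inside that range. With the class known, take 4.1 kcal/mol off a further step's electronic reaction energy to get the one with zero-point energy, with a margin of 0.3 kcal/mol (how far that range reaches from its median); neither margin says how accurate a reaction energy is at this level: each measures the spread of the correction. The coarser rule, worked on this step, gives 7.4 kcal/mol where the calculation has 7.1 kcal/mol: 0.3 kcal/mol apart, inside the coarser rule's margin of 1.4 kcal/mol. The class's rule on this step: 11.2 kcal/mol less 4.1 kcal/mol gives 7.1 kcal/mol, which is the computed value to the tenth; on this step the class's rule is the closer of the two.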